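In the structures of `Clc1ccc([CH:2]=[N+:5]=[N-:6])cc1.C/[CH:8]=[CH:9]/C=O>>C[C@@H:8]1[C@H:2](c2ccc(Cl)cc2)[N:5]=[N:6][C@H:9]1C=O`, the diazo carbon C2 carries a chlorophenyl ring, and N6 stands at the end of the diazo unit, next to N5. On the alkene, C8 carries a methyl group and C9 an aldehyde group. As drawn, C2-C8 forms and N6-C9 forms, and C2, N5, N6, C9 and C8 close a ring of five atoms.

The step drawn here, read from left to right, is a 1,3-dipolar cycloaddition of a diazo compound to an alkene.

From the structures one would expect the aldehyde group to lower the empty orbital of the alkene and the aryl group to raise the filled orbital of the diazo compound. That should leave a small orbital gap and keep the barrier down. The forecaster reasoned that C2 would lose the conjugation of the aryl group with the diazo unit on rehybridizing, and that the methyl group on C8 would add a further cost. The forecaster expected two pi bonds to give way to two sigma bonds, and that exchange should make the step strongly downhill. Lost conjugation at the aryl group and between the aldehyde and the alkene should trim that gain.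

For the figures that follow, energies are given in electronic energy at ωB97M-V/def2-TZVP//B3LYP-D3(BJ)/def2-SVP in the gas phase and a barrier is counted from the separated molecules, unless something else is named. In the calculation the reacting atoms form a ring of five atoms at the saddle point, which is s-cis: the oxygen of the carbonyl group on C9 stands on the same side of its bond to C9 as the double bond C8-C9. This saddle point lies at a 12.0 kcal/mol barrier above the separated molecules, in electronic energy at ωB97M-V/def2-TZVP//B3LYP-D3(BJ)/def2-SVP in the gas phase. On the height of the climb, the blind forecast of 12.0 kcal/mol for the barrier in electronic energy above the separated molecules at ωB97M-V/def2-TZVP//B3LYP-D3(BJ)/def2-SVP in the gas phase turned out exactly right, which counts as a hit.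

Zero-point energy is the vibrational energy that a molecule keeps even at absolute zero. Corrected for it, the climb comes to a 13.5 kcal/mol barrier above the separated molecules, in electronic energy with zero-point energy at ωB97M-V/def2-TZVP//B3LYP-D3(BJ)/def2-SVP in the gas phase. The next kind of energy gives a 12.9 kcal/mol barrier above the separated molecules, in enthalpy at ωB97M-V/def2-TZVP//B3LYP-D3(BJ)/def2-SVP in the gas phase. Then comes a 26.4 kcal/mol barrier above the separated molecules, in free energy (harmonic, 1 atm) at ωB97M-V/def2-TZVP//B3LYP-D3(BJ)/def2-SVP in the gas phase. The treatment of low modes leads to a 27.4 kcal/mol barrier above the separated molecules, in free energy (low modes after Grimme, 1 atm) at ωB97M-V/def2-TZVP//B3LYP-D3(BJ)/def2-SVP in the gas phase. The final choice is the standard state, where the calculation arrives at a 24.5 kcal/mol barrier above the separated molecules, in free energy (harmonic, 1 M) at ωB97M-V/def2-TZVP//B3LYP-D3(BJ)/def2-SVP in the gas phase and at a 25.5 kcal/mol barrier above the separated molecules, in free energy (low modes after Grimme, 1 M) at ωB97M-V/def2-TZVP//B3LYP-D3(BJ)/def2-SVP in the gas phase.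

Turning to the level of theory, the barrier in electronic energy above the separated molecules in the gas phase, always with the saddle point and the minima on both sides as optimised at B3LYP-D3(BJ)/def2-SVP, comes to 8.1 kcal/mol at B3LYP-D3(BJ)/def2-SVP, 11.0 kcal/mol at M06-2X/6-311+G(d,p), 7.4 kcal/mol at PBE0-D3(BJ)/def2-SVP, 10.8 kcal/mol at ωB97X-D/def2-SVP and 12.0 kcal/mol at ωB97M-V/def2-TZVP. Against the level of the geometry, from B3LYP-D3(BJ)/def2-SVP to M06-2X/6-311+G(d,p)//B3LYP-D3(BJ)/def2-SVP the barrier, counted from the separated molecules, rises by 2.9 kcal/mol; both barriers are in electronic energy in the gas phase. In the same comparison, from B3LYP-D3(BJ)/def2-SVP to ωB97X-D/def2-SVP//B3LYP-D3(BJ)/def2-SVP the barrier, counted from the separated molecules, rises by 2.7 kcal/mol; both barriers are in electronic energy in the gas phase. The third functional completes it: from B3LYP-D3(BJ)/def2-SVP to PBE0-D3(BJ)/def2-SVP//B3LYP-D3(BJ)/def2-SVP the barrier, counted from the separated molecules, moves by 0.7 kcal/mol: the two values count as about the same; both barriers are in electronic energy in the gas phase.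

A continuum medium enters at the end: at B3LYP-D3(BJ)/def2-SVP, in electronic energy, a conductor-like polarizable continuum model of acetonitrile in place of the gas phase raises the barrier, counted from the separated molecules, by 1.8 kcal/mol. Alongside it, at B3LYP-D3(BJ)/def2-SVP, in electronic energy, the SMD (solvation model based on density) continuum model of acetonitrile in place of the gas phase raises the barrier, counted from the separated molecules, by 1.9 kcal/mol. For the other solvent, at B3LYP-D3(BJ)/def2-SVP, in electronic energy, a conductor-like polarizable continuum model of toluene in place of the gas phase moves the barrier, counted from the separated molecules, by 0.9 kcal/mol: the two values count as about the same. Its second model completes the set: at B3LYP-D3(BJ)/def2-SVP, in electronic energy, the SMD (solvation model based on density) continuum model of toluene in place of the gas phase raises the barrier, counted from the separated molecules, by 1.5 kcal/mol.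

The step ends with a reaction energy of -24.8 kcal/mol between the minima at the two ends of the path, in electronic energy at ωB97M-V/def2-TZVP//B3LYP-D3(BJ)/def2-SVP in the gas phase. The same path shows a reaction energy of -15.1 kcal/mol between the minima at the two ends of the path, in electronic energy at B3LYP-D3(BJ)/def2-SVP in the gas phase. The step also has a reaction energy of -30.4 kcal/mol between the separate, relaxed molecules of the two sides, in electronic energy at ωB97M-V/def2-TZVP//B3LYP-D3(BJ)/def2-SVP in the gas phase. The blind forecast of -32.0 kcal/mol for the reaction energy in electronic energy between the separate, relaxed molecules of the two sides at ωB97M-V/def2-TZVP//B3LYP-D3(BJ)/def2-SVP in the gas phase turned out 1.6 kcal/mol too low, which counts as a hit.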